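`C=C/[CH:6]=[CH:3]\[CH:7]=[CH:4]/[CH2:9]c1ccc(F)cc1>>C=C[CH2:6]/[CH:3]=[CH:7]\[CH:4]=[CH:9]\c1ccc(F)cc1`

`C=C/[CH:6]=[CH:3]\[CH:7]=[CH:4]/[CH2:9]c1ccccn1>>C=C[CH2:6]/[CH:3]=[CH:7]\[CH:4]=[CH:9]\c1ccccn1`

Taken from left to right as drawn, the one reaction is a [1,5]-sigmatropic hydrogen shift and so is the other.

Both reactions share one open chain of seven carbon atoms, with a vinyl group at one end and a ring on C9 at the other. On the left-hand side of the 4-fluorophenyl member, as of the 2-pyridyl member, the vinyl group stands on C6, and C9 is a saturated carbon bearing H9 and the ring. On the right-hand side, C6 is the saturated carbon, bearing the former H9 and the vinyl group, and C9 is a doubly bonded carbon of the chain. The changes are the same in both members. H9-C6 forms, C7-C3 rises to a double bond and C9-C4 rises to a double bond. H9-C9 breaks, C3-C6 drops to a single bond and C4-C7 drops to a single bond. The one group changed is the ring: the 4-fluorophenyl group carries its fluorine para to the chain, and the 2-pyridyl group has its ring nitrogen next to the carbon joined to the chain. On each side of each reaction this group sits directly on C9, an atom whose bonds change, and four chain bonds from C6.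

The same structures, those optimised at B3LYP-D3(BJ)/def2-SVP, are used at both levels; two reaction energies within 1.0 kcal/mol of each other are too close to call; otherwise the more negative one is named as the lower; either member's reaction energy is a difference between the reactant and the product, each at its lowest located minimum: right-hand side less left-hand side; the reaction energies compared are electronic ones, for the gas phase.

At B3LYP-D3(BJ)/def2-SVP the 4-fluorophenyl member shows a reaction energy of 0.8 kcal/mol, the 2-pyridyl member one of -0.1 kcal/mol; neither is named as the lower, since 0.9 kcal/mol is too close to call.

The 4-fluorophenyl member has a reaction energy of 0.5 kcal/mol at ωB97M-V/def2-TZVP, the 2-pyridyl member one of -0.6 kcal/mol, so that the 2-pyridyl member lies 1.1 kcal/mol lower.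

Run the 2-pyridyl member's reaction forwards and the 4-fluorophenyl member's backwards, on paper: the energy of that exchange is the 2-pyridyl member's reaction energy less the 4-fluorophenyl member's.

Between B3LYP-D3(BJ)/def2-SVP and ωB97M-V/def2-TZVP the shifts in reaction energy are -0.3 kcal/mol for the 4-fluorophenyl member, -0.5 kcal/mol for the 2-pyridyl member: the difference goes from -0.9 kcal/mol to -1.1 kcal/mol, a change of 0.2 kcal/mol.

Within the class (146 counted pairs from 105 reactions), by size, reaction energies shift by 1.9 kcal/mol in the median and differences change by 0.7 kcal/mol; eight in ten differences change by no more than 1.6 kcal/mol; 81 pairs can be ranked at B3LYP-D3(BJ)/def2-SVP, and at ωB97M-V/def2-TZVP the ranking is unchanged in 57, reversed in none and lost, as too close, in 24; this pair was itself counted.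

In the case of one more pair from this class, the difference at ωB97M-V/def2-TZVP can be put equal to the one at B3LYP-D3(BJ)/def2-SVP, a rule that is off by 1.6 kcal/mol or less eight times out of ten; of the 81 ranked pairs the ranking survives in 57; the 0.7 kcal/mol of a difference compares with 1.9 kcal/mol for a reaction energy on its own: at least double; the counts compare one setting with the other and give no verdict on either level.

Held against that rule, this pair's difference changes by 0.2 kcal/mol, within the rule's 1.6 kcal/mol; the call is too close at B3LYP-D3(BJ)/def2-SVP; at ωB97M-V/def2-TZVP the lower reaction energy belongs to the 2-pyridyl member.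

How often such an estimate holds was counted on some computed cases of the class; for further cases it may hold less often.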